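`N[C:6](N)=[C:5](N)C[C:1](=O)[OH:9]`

Student: How high is the barrier of this rearrangement, and what do I get when I keep the geometries and change the level of theory?

Tutor: Begin with the bonds. C1-C5 forms and C6-O9 forms, while C1-O9 breaks. The starting molecule `N[C:6](N)=[C:5](N)C[C:1](=O)[OH:9]` has a carboxylic acid carbon, C1, which carries the hydroxyl oxygen O9, and a methylene group links C1 to C5. C5 is drawn with a double bond to C6, and C6 bears two amino groups. In the product `N[C:6](N)([OH:9])[C:5]1(N)C[C:1]1=O` the hydroxyl group stands on C6, and C1, the methylene carbon and C5 make up a three-membered ring that keeps the carbonyl group on C1. The bond C6-C5 drops to a single bond. At the saddle point the reacting atoms C1, C5, C6 and O9 form a ring of four atoms.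

The structures tell us what has to happen, and they leave the questions of energy open. How high is the climb to that saddle point? What does each of the other levels give for it? A word on conventions comes ahead of the answers: energies are given in electronic energy at B3LYP-D3(BJ)/def2-SVP in the gas phase, unless something else is named, and a barrier is counted from the minimum at the reactant end of the path.

For the climb the calculation gives a 67.4 kcal/mol barrier in electronic energy above the minimum at the reactant end of the path at B3LYP-D3(BJ)/def2-SVP in the gas phase. Now the other levels, one functional after another, each as a single point on the same set of optimised structures. The calculation gives a 68.7 kcal/mol barrier in electronic energy above the minimum at the reactant end of the path at B3LYP/def2-SVP//B3LYP-D3(BJ)/def2-SVP in the gas phase. Next it gives a 71.4 kcal/mol barrier in electronic energy above the minimum at the reactant end of the path at M06-2X/def2-TZVP//B3LYP-D3(BJ)/def2-SVP in the gas phase. The third functional gives a 68.1 kcal/mol barrier in electronic energy above the minimum at the reactant end of the path at ωB97M-V/def2-TZVP//B3LYP-D3(BJ)/def2-SVP in the gas phase.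

What about the energy of the product side? At the level of the geometries the calculation gives a reaction energy of 41.7 kcal/mol in electronic energy between the minima at the two ends of the path at B3LYP-D3(BJ)/def2-SVP in the gas phase. In the same order of functionals it gives a reaction energy of 43.0 kcal/mol in electronic energy between the minima at the two ends of the path at B3LYP/def2-SVP//B3LYP-D3(BJ)/def2-SVP in the gas phase. Then comes a reaction energy of 39.4 kcal/mol in electronic energy between the minima at the two ends of the path at M06-2X/def2-TZVP//B3LYP-D3(BJ)/def2-SVP in the gas phase. The list closes with a reaction energy of 38.8 kcal/mol in electronic energy between the minima at the two ends of the path at ωB97M-V/def2-TZVP//B3LYP-D3(BJ)/def2-SVP in the gas phase.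

Now your second question, the shifts of the barrier, in the same order. According to the calculation, going from B3LYP-D3(BJ)/def2-SVP to B3LYP/def2-SVP//B3LYP-D3(BJ)/def2-SVP, in electronic energy in the gas phase, raises the barrier, counted from the minimum at the reactant end of the path, by 1.3 kcal/mol. For the second functional, going from B3LYP-D3(BJ)/def2-SVP to M06-2X/def2-TZVP//B3LYP-D3(BJ)/def2-SVP, in electronic energy in the gas phase, raises the barrier, counted from the minimum at the reactant end of the path, by 3.9 kcal/mol. For the third, going from B3LYP-D3(BJ)/def2-SVP to ωB97M-V/def2-TZVP//B3LYP-D3(BJ)/def2-SVP, in electronic energy in the gas phase, moves the barrier, counted from the minimum at the reactant end of the path, by 0.7 kcal/mol, which counts as about the same.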